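Bonds to make in `Br/[CH:3]=[CH:5]/[CH:9]=[CH2:4].Clc1ccccc1[CH:2]=[O:8]>>Clc1ccccc1[C@H:2]1[C@H:3](Br)[CH:5]=[CH:9][CH2:4][O:8]1`: C3-C2 and C4-O8. Reading the drawing, C3 is the diene end that carries bromine, C4 is the methylene end, and C2 is the aldehyde carbon on the chlorinated benzene ring, with O8 as its oxygen. C3-C5 drops to a single bond, C9-C4 drops to a single bond, C2-O8 drops to a single bond, and C5-C9 rises to a double bond. The product holds a six-membered ring made of C2, C3, C5, C9, C4 and O8.

The step drawn here, read from left to right, is a hetero-Diels-Alder reaction of a diene with a heterodienophile.

At the saddle point the reacting atoms form a ring of six atoms, and its shape is exo. That saddle point and the minima on both sides were optimised at B3LYP-D3(BJ)/def2-SVP, and every other level here is a single point on those geometries. Things to pin down: how high is the barrier at the geometry's own level, what do the two other levels give for the barrier and the reaction energy, and how big is the shift for each?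

What follows is electronic energy at B3LYP-D3(BJ)/def2-SVP in the gas phase, with each barrier counted from the separated molecules, wherever nothing else is named. The calculation gives a barrier of 21.5 kcal/mol at B3LYP-D3(BJ)/def2-SVP in the gas phase, in electronic energy, above the separated molecules. For the overall step it has a -23.9 kcal/mol reaction energy at B3LYP-D3(BJ)/def2-SVP in the gas phase, in electronic energy, between the separate, relaxed molecules of the two sides.

Next up is M06-2X/6-31G(d), as a single point. What does the step look like there? The saddle point comes out with a barrier of 24.3 kcal/mol at M06-2X/6-31G(d)//B3LYP-D3(BJ)/def2-SVP in the gas phase, in electronic energy, above the separated molecules. The overall step carries a -30.2 kcal/mol reaction energy at M06-2X/6-31G(d)//B3LYP-D3(BJ)/def2-SVP in the gas phase, in electronic energy, between the separate, relaxed molecules of the two sides. Going from B3LYP-D3(BJ)/def2-SVP to M06-2X/6-31G(d)//B3LYP-D3(BJ)/def2-SVP, in electronic energy in the gas phase, raises the barrier, counted from the separated molecules, by 2.8 kcal/mol.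

Then PBE0-D3(BJ)/def2-TZVP, again a single point on those geometries. Same two questions for this one. The saddle point now comes with a barrier of 23.0 kcal/mol at PBE0-D3(BJ)/def2-TZVP//B3LYP-D3(BJ)/def2-SVP in the gas phase, in electronic energy, above the separated molecules. For the overall step, the computed value is a -27.5 kcal/mol reaction energy at PBE0-D3(BJ)/def2-TZVP//B3LYP-D3(BJ)/def2-SVP in the gas phase, in electronic energy, between the separate, relaxed molecules of the two sides. Going from B3LYP-D3(BJ)/def2-SVP to PBE0-D3(BJ)/def2-TZVP//B3LYP-D3(BJ)/def2-SVP, in electronic energy in the gas phase, raises the barrier, counted from the separated molecules, by 1.5 kcal/mol.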